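What do people mean by "the barrier" of this step, when one saddle point seems to come with several different numbers?

Let us begin with the bonds in `FC=[C:2]=[O:7].O=[C:8]=[CH:4]Br>>O=[C:8]1[O:7]/[C:2](=C/F)[C@@H:4]1Br`: C4-C2 forms and C8-O7 forms. C4-C8 drops to a single bond. C2-O7 drops to a single bond as well. No bond breaks outright. C2 belongs to the ketene that carries fluorine, and O7 is the oxygen of that same ketene. C8 and C4 belong to the ketene that carries bromine, and C4 keeps its bromine. The new bonds join the two molecules at both ends, so C2, C4, C8 and O7 end up linked in a closed loop. The product is drawn with a four-membered ring.

As drawn, from left to right, this step is a [2+2] cycloaddition of two ketenes to a 4-alkylidene beta-lactone (the diketene type).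

Now to your question. One saddle point can carry several numbers, each correct under its own conventions, so the conventions have to be named with the number. For this step, then, we ask three things. How high does the saddle point stand above the start? How does that height read when the method changes on the same geometries? And what does a surrounding continuum do to it?

Electronic energy is the energy of electrons and nuclei at a fixed geometry. For our starting convention, what follows is electronic energy at ωB97M-V/def2-TZVP on geometries from B3LYP-D3(BJ)/def2-SVP in the gas phase wherever nothing else is named, with each barrier counted from the separated molecules. This saddle point has a barrier in electronic energy above the separated molecules at ωB97M-V/def2-TZVP//B3LYP-D3(BJ)/def2-SVP in the gas phase that comes to 12.3 kcal/mol.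

Now keep the structures and change only the method. With the saddle point and the minima on both sides kept as optimised at B3LYP-D3(BJ)/def2-SVP, the barrier in electronic energy above the separated molecules in the gas phase comes to 9.3 kcal/mol at B3LYP-D3(BJ)/def2-SVP, 7.3 kcal/mol at B3LYP-D3(BJ)/6-31G(d), 10.4 kcal/mol at M06-2X/6-31G(d), 12.2 kcal/mol at M06-2X/def2-TZVP and 12.3 kcal/mol at ωB97M-V/def2-TZVP.

Each of these can also be read as a step away from the method that produced the geometries. To begin with, going from B3LYP-D3(BJ)/def2-SVP to B3LYP-D3(BJ)/6-31G(d)//B3LYP-D3(BJ)/def2-SVP, in electronic energy in the gas phase, lowers the barrier, counted from the separated molecules, by 2.0 kcal/mol. Next, going from B3LYP-D3(BJ)/def2-SVP to M06-2X/6-31G(d)//B3LYP-D3(BJ)/def2-SVP, in electronic energy in the gas phase, raises the barrier, counted from the separated molecules, by 1.1 kcal/mol. Then going from B3LYP-D3(BJ)/def2-SVP to M06-2X/def2-TZVP//B3LYP-D3(BJ)/def2-SVP, in electronic energy in the gas phase, raises the barrier, counted from the separated molecules, by 2.8 kcal/mol.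

Last comes the surrounding medium, with two continuum models for each of two solvents. Going from the gas phase to a conductor-like polarizable continuum model of acetonitrile at B3LYP-D3(BJ)/def2-SVP, in electronic energy, lowers the barrier, counted from the separated molecules, by 3.1 kcal/mol, and going from the gas phase to the SMD (solvation model based on density) continuum model of acetonitrile at B3LYP-D3(BJ)/def2-SVP, in electronic energy, lowers the barrier, counted from the separated molecules, by 3.3 kcal/mol. Likewise, going from the gas phase to a conductor-like polarizable continuum model of toluene at B3LYP-D3(BJ)/def2-SVP, in electronic energy, lowers the barrier, counted from the separated molecules, by 1.7 kcal/mol, and going from the gas phase to the SMD (solvation model based on density) continuum model of toluene at B3LYP-D3(BJ)/def2-SVP, in electronic energy, lowers the barrier, counted from the separated molecules, by 1.7 kcal/mol.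

That leaves the question of where the step leads. The calculation assigns it a reaction energy in electronic energy between the minima at the two ends of the path at B3LYP-D3(BJ)/def2-SVP in the gas phase that comes to -37.4 kcal/mol, alongside a reaction energy in electronic energy between the minima at the two ends of the path at ωB97M-V/def2-TZVP//B3LYP-D3(BJ)/def2-SVP in the gas phase that comes to -38.7 kcal/mol.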